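In `C[C:2]1=[C:8](c2ccccc2F)[CH2:9][N:4]=[N:1][CH2:6]1>>C[C:2]([C:8](c1ccccc1F)=[CH2:9])=[CH2:6].[N:4]#[N:1]`, the bonds that have to break are C9-N4 and C6-N1, and those that change order are C9-C8, C2-C6, N1-N4 and C8-C2. As drawn, from left to right, this step is a retro-Diels-Alder loss of dinitrogen from a 3,6-dihydropyridazine to a diene. The reactant is a six-membered ring of four carbons and two nitrogens, drawn with two double bonds. One double bond joins N1 to N4, the other joins C2 to C8, and these two units stand opposite each other in the ring. Two methylene carbons link them: C6 is bonded to C2 and N1, and C9 is bonded to C8 and N4. Each nitrogen is therefore bonded to one methylene carbon and to the other nitrogen, and it carries no hydrogen. C2 bears a methyl group. C8 bears a phenyl ring with a fluorine atom on the ortho carbon. The two ring carbons of the carbon-carbon double bond thus carry different groups, and the two bonds to nitrogen are distinct as drawn: C9 is attached to the carbon with the aryl ring, and C6 is attached to the carbon with the methyl group. With C9-N4 and C6-N1 broken, the two nitrogens separate from the carbon skeleton as dinitrogen, and N1-N4 rises to a triple bond. The carbon skeleton is now an open chain: C9-C8 and C2-C6 rise to double bonds, and C8-C2 drops to a single bond. C6 and C9 are terminal methylene ends, and C2 and C8 retain their methyl group and aryl ring. Barriers from the reactant at its lowest located minimum, in electronic energy, in the gas phase, on geometries optimised at B3LYP-D3(BJ)/def2-SVP. At M06-2X/def2-TZVP this step's barrier is 13.7 kcal/mol, at ωB97M-V/def2-TZVP 14.7 kcal/mol: a move by +1.0 kcal/mol. For that change the class's median is +1.1 kcal/mol over 326 steps computed alike; eight of ten lie between +0.9 kcal/mol and +1.5 kcal/mol; this step lies inside that span. In eight of ten or more of these steps the class's median, added to the barrier at M06-2X/def2-TZVP, gave the barrier at ωB97M-V/def2-TZVP to within 0.4 kcal/mol: on a next step of the class computed alike allow for that much. Held against this step: the sum, 14.8 kcal/mol, lies 0.1 kcal/mol from the barrier at ωB97M-V/def2-TZVP, 14.7 kcal/mol: inside the allowance.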